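`C/[CH:8]=[CH:9]/[CH2:4][CH2:3]/[CH:2]=[CH:5]/C(F)F`

Student: How far does the barrier of this rearrangement depend on the level at which it is evaluated?

Tutor: Start with the ring of atoms in which the bonds change. At the saddle point the reacting atoms C8, C9, C4, C3, C2 and C5 form a ring of six atoms, in a chair shape. The reactant `C/[CH:8]=[CH:9]/[CH2:4][CH2:3]/[CH:2]=[CH:5]/C(F)F` is an open chain that carries a methyl group on C8 and a difluoromethyl group on C5. C8-C5 forms and C4-C3 breaks. C9-C4 rises to a double bond, and C3-C2 rises to a double bond. C8-C9 drops to a single bond, and C2-C5 drops to a single bond. The outcome is `C[C@@H:8]([CH:9]=[CH2:4])[C@@H:5](C(F)F)[CH:2]=[CH2:3]`, with the two substituents on neighbouring carbons.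

The saddle point and the minima on both sides were optimised at B3LYP-D3(BJ)/def2-SVP; every other level is a single point on those structures. Before any energy, the convention: unless something else is named, an energy here is an electronic energy at B3LYP-D3(BJ)/def2-SVP in the gas phase, and a barrier is counted from the reactant at its lowest located minimum.

What does each change of level do to the barrier? How high is the barrier at each of them?

The shifts come ahead of the barriers, and I begin with the three levels that share one basis set. Going from B3LYP-D3(BJ)/def2-SVP to B3LYP/6-31G(d)//B3LYP-D3(BJ)/def2-SVP, in electronic energy in the gas phase, raises the barrier, counted from the reactant at its lowest located minimum, by 2.9 kcal/mol. With the dispersion term kept, going from B3LYP-D3(BJ)/def2-SVP to B3LYP-D3(BJ)/6-31G(d)//B3LYP-D3(BJ)/def2-SVP, in electronic energy in the gas phase, moves the barrier, counted from the reactant at its lowest located minimum, by 0.6 kcal/mol, which counts as about the same. Next in that group, going from B3LYP-D3(BJ)/def2-SVP to M06-2X/6-31G(d)//B3LYP-D3(BJ)/def2-SVP, in electronic energy in the gas phase, raises the barrier, counted from the reactant at its lowest located minimum, by 3.2 kcal/mol.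

Two levels remain. Going from B3LYP-D3(BJ)/def2-SVP to ωB97X-D/6-311+G(d,p)//B3LYP-D3(BJ)/def2-SVP, in electronic energy in the gas phase, raises the barrier, counted from the reactant at its lowest located minimum, by 6.7 kcal/mol. For the other one, going from B3LYP-D3(BJ)/def2-SVP to ωB97M-V/def2-TZVP//B3LYP-D3(BJ)/def2-SVP, in electronic energy in the gas phase, raises the barrier, counted from the reactant at its lowest located minimum, by 6.4 kcal/mol.

Now the barriers themselves, each tied to the name of its level: keeping the structures of the saddle point and of the minima on both sides as B3LYP-D3(BJ)/def2-SVP gave them, the barrier in electronic energy above the reactant at its lowest located minimum in the gas phase is 33.2 kcal/mol at B3LYP-D3(BJ)/def2-SVP, 36.1 kcal/mol at B3LYP/6-31G(d), 32.6 kcal/mol at B3LYP-D3(BJ)/6-31G(d), 36.4 kcal/mol at M06-2X/6-31G(d), 39.6 kcal/mol at ωB97M-V/def2-TZVP and 39.9 kcal/mol at ωB97X-D/6-311+G(d,p).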